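I look at the two drawings before anything else. One reactant is `C=[CH:7][OH:4]`. Its carbon C7 belongs to a carbon-carbon double bond and carries the hydroxyl oxygen O4. The other reactant is `O=[CH:9][NH2:3]`. Its carbon C9 carries a carbonyl oxygen, the hydrogen H9 and the nitrogen N3. N3 carries H3.

Now the products: `[OH2:4]`, `C=[CH2:7]` and `O=[C:9]=[NH:3]`. I compare the two sides bond by bond. H9-C7 forms. H3-O4 forms. C9-H9 breaks. N3-H3 breaks. C7-O4 breaks. N3-C9 rises to a double bond. So two hydrogens change partner and the hydroxyl group ends as water. I count the reacting atoms: C7, O4, H3, N3, C9, H9. They form a ring of six atoms.

What would one say without a computer? The forecaster reasoned that O4 becomes a water-like leaving group once it takes up H3. It mistakenly thought that the lone pair on the oxygen weakens the bond to C7 (in an enol, that lone pair strengthens the bond by conjugation), and concluded that this bond should stretch a long distance. The forecaster argued that C7 would be a poor acceptor for a hydride-like H9 until the oxygen has largely departed. It therefore expected C7-O4 to be further along than H9-C7, with the first greatly stretched and the second only partly made. On the energy, the forecaster reasoned that a vinylic carbon-oxygen bond and a formyl carbon-hydrogen bond must both be given up at once. It also thought that bending the hydrogen transfer around the ring should cost energy, so it expected a high barrier.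

Now the geometry of the saddle point. The calculation gives H9-C7 at 1.24 Å and H3-O4 at 1.22 Å and C9-H9 at 1.46 Å and N3-H3 at 1.26 Å and C7-O4 at 1.80 Å at the transition state. On the new bond from hydrogen to carbon: the forecast of 1.50 Å for H9-C7 was 0.26 Å too long. On the bond from carbon to oxygen: the forecast of 1.95 Å for C7-O4 was 0.15 Å too long, which counts as a hit.

Lengths of unlike bonds are hard to set side by side. I want a share of change for each bond. A note on the terms: the bond orders are of Wiberg's kind, in the IAO basis and the charges are IAO charges, at B3LYP-D3(BJ)/def2-SVP on the data set's geometries. For the hydrogen that goes from carbon to carbon, H9-C7 has made 63% of its change in bond order at the transition state, and C9-H9 has made 64% of its change in bond order. For the hydrogen between nitrogen and oxygen, H3-O4 has made 48% of its change in bond order, and N3-H3 has made 49% of its change in bond order. For the leaving oxygen, C7-O4 has made 52% of its change in bond order. The calculation groups three of them: at the transition state, H3-O4, N3-H3 and C7-O4 are about equally far along. On the two bonds at C7: the blind forecast that C7-O4 would be further along than H9-C7 at the transition state has the numbers leaning against it: they put H9-C7 ahead, though not by enough on every measure for a firm call. What about the bond that is drawn single in the reactant and double in the product? There the calculation gives an N3-C9 bond order of 1.53 at the transition state. Where does the saddle point stand as a whole? By the calculation, the several forming and breaking bonds have made 55% of their change in bond order on average, and the saddle point is central.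

I also ask what kind of hydrogen each one is. The calculation puts a charge of 0.08 e on H9 at the transition state and a charge of 0.30 e on H3.

Only now the energies. The convention comes before them: barriers are counted from the separate reactants, each as the data set optimised it on its own; unless something else is named they are given in electronic energy, in the gas phase, at B3LYP-D3/TZVP. The energies are the RGD1 data set's own, at B3LYP-D3/TZVP; the set assigned the saddle point to this reaction with a trained classifier and reports no path followed from it at a DFT level; bond orders and charges are ours, at B3LYP-D3(BJ)/def2-SVP on the data set's geometries. How high is the barrier? The calculation gives a 72.5 kcal/mol barrier in electronic energy at B3LYP-D3/TZVP in the gas phase (above the separate reactants, each as the data set optimised it on its own). On that height: the blind forecast of 50.0 kcal/mol for the barrier in electronic energy at B3LYP-D3/TZVP in the gas phase (above the separate reactants, each as the data set optimised it on its own) was 22.5 kcal/mol too low. How do the two sides compare? The calculation gives a 5.3 kcal/mol reaction energy in electronic energy at B3LYP-D3/TZVP in the gas phase (between the molecules of the two sides, each as the data set optimised it on its own). For the way back the calculation gives a reverse barrier in electronic energy at B3LYP-D3/TZVP in the gas phase (above the separate products, each as the data set optimised it on its own) that comes to 67.1 kcal/mol. A second calculation, at the more reliable ωB97M-V/def2-TZVP//B3LYP-D3(BJ)/def2-SVP and with each molecule at its lowest located minimum, gives this step a forward barrier of 83.2 kcal/mol.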